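`[n:3]1(S(=O)(c2cccnc2)=[O:10])[c:4](-[c:8]2[cH:1]ccn[c:6]2[F:2])[c:7](c(CNC)c1)[Cl:5]`

A: Two aromatic rings sit at the centre here: a five-membered ring holding the nitrogen N3 and a six-membered pyridine ring, joined by the single bond C4-C8. Here is the whole molecule: `[n:3]1(S(=O)(c2cccnc2)=[O:10])[c:4](-[c:8]2[cH:1]ccn[c:6]2[F:2])[c:7](c(CNC)c1)[Cl:5]`.

B: What else hangs on it?

A: A methylaminomethyl chain sits on the five-membered ring, away from the join. A third ring, again a pyridine, sits on the sulfur, which also carries O10 and a second oxygen.

B: The motion is the passage of two linked aromatic rings through a common plane. Each ring turns about C4-C8 as the molecule goes from start to end. What flanks that bond?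

A: Around C4-C8, C7 bears a chlorine, N3 bears a sulfonyl group, C1 bears a hydrogen and C6 bears a fluorine. In the six-membered ring, C6 also touches the ring nitrogen, while C1 leads on to two ring carbons that carry only hydrogen.

B: The drawing leaves the passage open: each ring has two edges to offer the other. Which pairing does this path take, and what do the numbers rest on?

A: The source of both energies and geometries is OrbMol v2, which is a neural network potential. At the transition state N3 faces C1 and C7 faces C6.

B: Does the opposite pairing enter this account?

A: The passage with N3 facing C6 was not computed.

B: How far do the rings turn on the way to that one plane?

A: At the saddle point the twist of one ring against the other comes to 6°; it is about 65° in the first minimum and about 60° in the second minimum. The dihedral angle N3-C4-C8-C6 is 167° at the saddle point.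

B: Which contacts tighten as the edges meet?

A: At the transition state, where N3 meets C1, O10···H1 is down to 1.97 Å. At the saddle point, where C7 meets C6, Cl5···F2 is down to 2.66 Å.

B: How far can those calculated values be taken as a stand-in for the parent method?

A: The potential approximates ωB97M-V in def2-TZVPD.

B: Does the joining bond stretch, and does the ring angle at C8 open?

A: C4-C8 goes from 1.47 Å through 1.48 Å in the transition state to 1.47 Å. At the saddle point the angle C4-C8-C6 comes to 125°; it is 121° in the first minimum and 122° in the second minimum.

B: And what does the passage cost in energy?

A: Counting starts at the first minimum, with gas-phase electronic energy. The path takes a climb of 21.1 kcal/mol to the saddle point. The path started from a single initial conformer.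

B: What waits on the far side, and how do the two ends stand?

A: From the second minimum the path has a return barrier of 19.4 kcal/mol. The end lies 1.7 kcal/mol above the start.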